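How do I read this step from its structures, and what is its reaction energy?

Start with the drawing: `CC[C@@:1]1(CC(=O)OC)[CH2:9][C:2](=O)[O:5]1>>CC[C:1](CC(=O)OC)=[O:5].O=[C:2]=[CH2:9]`.

As drawn, from left to right, this step is a [2+2] cycloreversion of a beta-lactone to a ketene and a carbonyl compound.

The reactant is a lactone with a four-membered ring. Round that ring, C1 is bonded to C9, C9 to C2, C2 to O5, and O5 back to C1. C1 carries an ethyl group and a methylene group that leads on to a methyl ester, and it is the one stereocentre of the reactant. C9 is a ring methylene with two hydrogens, and C2 is the lactone's carbonyl carbon, with its carbonyl oxygen outside the ring.

Two molecules stand on the product side. One is `CC[C:1](=[O:5])CC(=O)OC`, a beta-keto ester, in which C1 is the ketone carbon and O5 is the ketone oxygen. The other is `[CH2:9]=[C:2]=O`, the ketene, built from C9, C2 and the carbonyl oxygen of C2. The ketone has no stereocentre.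

C9-C1 breaks, and O5-C2 breaks; these two ring bonds lie opposite each other. No new bond joins atoms that were unconnected in the reactant. C1-O5 rises to a double bond, and C9-C2 rises to a double bond.

Both reaction energies are taken between the separate, relaxed molecules of the two sides, the reactant side's energy being taken off the product side's; throughout this class one molecule becomes two; the geometries, the harmonic frequencies and the energies all come from one level, B3LYP-D3(BJ)/def2-SVP in the gas phase.

For this step the calculation gives a reaction energy of 29.4 kcal/mol in electronic energy and of 24.2 kcal/mol with zero-point energy: its correction is -5.2 kcal/mol.

The correction is a change in zero-point energy, the energy that every vibration keeps even at absolute zero: two molecules made from one have fewer vibrations together than the one had.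

For the 8,144 computed steps of whatever class in which one molecule becomes two, the largest with 24 non-hydrogen atoms, the median of the corrections is -3.8 kcal/mol and four in five fall between -5.0 kcal/mol and -2.4 kcal/mol; so a step of no known class is estimated by its electronic reaction energy less 3.8 kcal/mol, with 1.4 kcal/mol as the margin.

-5.1 kcal/mol is the median correction of 167 counted steps of this one class; four in five of them lie from -5.8 kcal/mol to -4.6 kcal/mol; this step's own correction lies inside that range.

The class's rule gives a further step's reaction energy with zero-point energy as its electronic reaction energy less 5.1 kcal/mol, give or take 0.7 kcal/mol, that range's farthest reach from its median; what the margin covers is the correction's spread, not the error of a reaction energy.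

This step by the coarser rule: 25.6 kcal/mol, against 24.2 kcal/mol from the calculation, a gap of 1.4 kcal/mol, inside that rule's margin of 1.4 kcal/mol.

With the class's median instead, 29.4 kcal/mol less 5.1 kcal/mol makes 24.3 kcal/mol, 0.1 kcal/mol away from the computed 24.2 kcal/mol, inside the class's margin of 0.7 kcal/mol; here the class's rule comes nearer.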